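A cyano group that changes seats. That was the forecaster's first thought, and I start there too. I look at the reactant, `[H]/[N:2]=[C:7](\N(C)N)[CH:4](O)[C:6]#N`. C4 bears a hydroxyl group and the cyano carbon C6. C7 sits next to C4 and is doubly bonded to N2. C7 also bears the methylhydrazino group. Now the product, `CN(N)/[C:7]([NH:2][C:6]#N)=[CH:4]\O`. C6 is attached to N2. The double bond now joins C7 and C4.

I commit to the bookkeeping. N2-C6 forms. C4-C6 breaks. C4-C7 rises to a double bond. C7-N2 drops to a single bond. The reacting atoms at the transition state are N2, C7, C4 and C6, a ring of four atoms.

What did the forecaster make of this? The forecaster pictured C6 bridging C4 and N2, partly bonded to both ends. It reasoned that the hydroxyl group and the methylhydrazino group would push electron density into the three-atom unit. The forecaster thought that the migrating group could then take on cyanide-like character. It reasoned that this would ease the climb compared with a tightly bound shift. The forecaster still expected a small cyclic arrangement to cost a good deal. The forecaster assumed that reactant and product would lie near each other in energy. It reasoned that both partial bonds would be stretched alike, so the saddle point should sit midway between the two ends. The forecaster expected C4-C6 to be clearly stretched. It expected N2-C6 to be somewhat shorter than that, since it thought nitrogen the smaller atom and the bond already partly made.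

Now I go through the calculation, one item at a time. Geometry comes first for me. I take the new bond. The optimised saddle point has N2-C6 measuring 1.47 Å at the transition state. At the other end I find N2-C6 measuring 1.34 Å at the product end of the path. For this distance, the blind forecast of 1.95 Å for N2-C6 at the transition state came out 0.48 Å too long.

Next item, the bond that goes. The starting structure has C4-C6 measuring 1.48 Å at the reactant end of the path. The calculation then puts C4-C6 measuring 1.90 Å at the transition state. The forecast of 2.05 Å for C4-C6 came out 0.15 Å too long, which counts as a hit.

Lengths are done. I move on to how much bonding sits in each contact. One convention is needed: charges are IAO charges and bond orders are Wiberg bond orders in the IAO basis, at B3LYP-D3(BJ)/def2-SVP. The four-atom ring carries a bond order of 0.88 for N2-C6 at the transition state and a bond order of 0.51 for C4-C6. The backbone shows a bond order of 1.09 for C4-C7 and a bond order of 1.33 for C7-N2. As a share of the whole change, N2-C6 has covered 73% of the way to its product bond order. Likewise, C4-C6 has covered 50% of the way to its product bond order. I also note that on average the two forming and breaking bonds stand at 62% of their change in bond order. How many stages does the path have? The path has a single stage. Where on the path does the saddle point lie? The blind forecast that the transition state would be central does not hold: the saddle point is late.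

I check the charges, each atom against its own starting value. N2 begins with a charge of -0.50 e on N2 at the reactant end of the path, and it has a charge of -0.29 e on N2 at the transition state. C4 begins with a charge of 0.06 e on C4 at the reactant end of the path, and it has a charge of -0.09 e on C4 at the transition state. C6 begins with a charge of 0.12 e on C6 at the reactant end of the path, and it has a charge of 0.12 e on C6 at the transition state.

Only the energies remain. I fix the convention before any value: unless something else is named, an energy here is an electronic energy at ωB97M-V/def2-TZVP on geometries from B3LYP-D3(BJ)/def2-SVP in the gas phase, and a barrier is counted from the minimum at the reactant end of the path. The two ends are compared by a reaction energy in electronic energy between the minima at the two ends of the path at ωB97M-V/def2-TZVP//B3LYP-D3(BJ)/def2-SVP in the gas phase that comes to 9.4 kcal/mol. At this level the two ends lie further apart in energy than the forecaster assumed. How high is the climb? Computed for this step is a 58.2 kcal/mol barrier in electronic energy above the minimum at the reactant end of the path at ωB97M-V/def2-TZVP//B3LYP-D3(BJ)/def2-SVP in the gas phase. On that height, the blind forecast of 37.0 kcal/mol for the barrier in electronic energy above the minimum at the reactant end of the path at ωB97M-V/def2-TZVP//B3LYP-D3(BJ)/def2-SVP in the gas phase came out 21.2 kcal/mol too low.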